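I begin with the step as drawn: `N([c:6]1cc(c([cH:7][cH:5]1)F)C(F)(F)F)C(Nc1cccc(C(=O)O)c1)=O.[CH3:3]>>c1(cccc(NC(=O)N[C:6]2=CC(=C([CH:7][C@H:5]2[CH3:3])F)C(F)(F)F)c1)C(=O)O`. The forecaster thought at once that the methyl radical would attack ring carbon C5 and form a new sigma bond. What happens here is an attack of a small carbon radical at a carbon of a six-membered aromatic ring.

Next I read the drawing for myself. C5 bears a hydrogen and sits between C6 and C7. C6 carries the urea nitrogen. The ring also carries a fluorine and a trifluoromethyl group. In the product C5 bears both C3 and its hydrogen. C7 bears the unpaired electron as drawn, and the ring is no longer aromatic.

Now I go through the forecaster's reasoning, one point at a time. It reasoned that the strong new carbon-carbon bond would partly pay for the ring's lost aromatic character. The forecaster reasoned that the unpaired spin would spread onto C6, C7 and the ring carbon bearing the trifluoromethyl group. The forecaster thought that the nitrogen lone pair should stabilise spin on C6 and that the acceptor should stabilise spin on the other carbon. It argued that a mildly nucleophilic methyl radical should find the electron-poor ring a little easier to attack. The forecaster assumed that bringing two separate species together at standard pressure would cost much translational and rotational entropy. The forecaster concluded that this cost should come on top of the electronic barrier. The forecaster pictured an early transition state resembling the reactants. The forecaster expected the forming C5-C3 bond to be long there.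

I turn to the calculation, and I need energies now: numbers mean gas-phase free energy (298 K and 1 atm, low modes after Grimme), counted from the isolated molecules. A neural network potential named OrbMol v2 supplied energies and geometries.

How high is the step? The calculation yields a 17.9 kcal/mol barrier. The blind forecast of 15.5 kcal/mol for the barrier was 2.4 kcal/mol too low. One starting conformer lies behind the barrier.

And the balance between the two sides? I note a reaction energy of -5.9 kcal/mol between the separate, relaxed molecules of both sides.

Now I go to the geometry, one bond at a time. I take the two ring bonds at C5 before the new bond. For the pair I have C5-C7 at 1.39 Å at the path's reactant end and C6-C5 measuring 1.39 Å at the reactant end. Next come C5-C7 measuring 1.41 Å at the saddle point and C6-C5 measuring 1.42 Å in the transition structure. Then come C5-C7 measuring 1.50 Å at the path's product end and C6-C5 measuring 1.51 Å in the path's last minimum.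

That leaves the bond between the methyl carbon and the ring. Computed geometry has C5-C3 measuring 1.54 Å at the product end and C5-C3 measuring 2.21 Å at the saddle point. The forecast of 2.29 Å for C5-C3 proved 0.08 Å too long. The potential imitates ωB97M-V in def2-TZVPD. To agree with DFT on similar steps, the energy of the separated reactants was raised by four tenths of a kcal/mol.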